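`C1CC12[CH:9]=[CH:8][CH:5]=[CH:4]2.N#C[CH:3]=[CH2:2]`

At the saddle point the reacting atoms C2, C3, C4, C5, C8 and C9 form a ring of six, and every bond that changes lies within it. The case is the addition of `C=CC#N` to `C1=CC2(C=C1)CC2`, written with labels as `C1CC12[CH:9]=[CH:8][CH:5]=[CH:4]2.N#C[CH:3]=[CH2:2]>>N#C[C@@H:3]1[C@@H:4]2C3(CC3)[C@@H:9]([CH:8]=[CH:5]2)[CH2:2]1`. The diene carbons C9, C8, C5 and C4 belong to a five-membered ring whose remaining carbon is shared with a cyclopropane. The alkene consists of the methylene carbon C2 and of C3, which bears the cyano group. Two bonds form: C9-C2 is a new bond, and C4-C3 is a new bond. Inside the former diene, C8-C5 rises to a double bond, while C9-C8 drops to a single bond and C5-C4 drops to a single bond. The alkene bond C2-C3 drops to a single bond as well. The product is `N#C[C@H]1C[C@@H]2C=C[C@H]1C21CC1`, and the saddle point treated here is the exo one.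

The saddle point and the minima on both sides were optimised at B3LYP-D3(BJ)/def2-SVP; each further level enters as a single point on those structures. How high is the barrier at the geometry's own level? What does each of the other levels make of it, and of the reaction energy?

A convention comes before any value: unless something else is named, an energy here is an electronic energy at B3LYP-D3(BJ)/def2-SVP in the gas phase, and a barrier is counted from the separated molecules. The optimisation level yields a 9.6 kcal/mol barrier in electronic energy above the separated molecules at B3LYP-D3(BJ)/def2-SVP in the gas phase. Next in order stands a 13.4 kcal/mol barrier in electronic energy above the separated molecules at B3LYP-D3(BJ)/def2-TZVP//B3LYP-D3(BJ)/def2-SVP in the gas phase. The third level returns a 14.6 kcal/mol barrier in electronic energy above the separated molecules at M06-2X/def2-TZVP//B3LYP-D3(BJ)/def2-SVP in the gas phase. The last two levels provide a 12.0 kcal/mol barrier in electronic energy above the separated molecules at ωB97M-V/def2-SVP//B3LYP-D3(BJ)/def2-SVP in the gas phase and a 14.9 kcal/mol barrier in electronic energy above the separated molecules at ωB97M-V/def2-TZVP//B3LYP-D3(BJ)/def2-SVP in the gas phase.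

The reaction energies are taken in the same order. The geometry's own level has a reaction energy of -25.5 kcal/mol in electronic energy between the separate, relaxed molecules of the two sides at B3LYP-D3(BJ)/def2-SVP in the gas phase. It is succeeded by a reaction energy of -18.9 kcal/mol in electronic energy between the separate, relaxed molecules of the two sides at B3LYP-D3(BJ)/def2-TZVP//B3LYP-D3(BJ)/def2-SVP in the gas phase. Then comes a reaction energy of -25.4 kcal/mol in electronic energy between the separate, relaxed molecules of the two sides at M06-2X/def2-TZVP//B3LYP-D3(BJ)/def2-SVP in the gas phase. The remaining pair is a reaction energy of -34.7 kcal/mol in electronic energy between the separate, relaxed molecules of the two sides at ωB97M-V/def2-SVP//B3LYP-D3(BJ)/def2-SVP in the gas phase and a reaction energy of -29.0 kcal/mol in electronic energy between the separate, relaxed molecules of the two sides at ωB97M-V/def2-TZVP//B3LYP-D3(BJ)/def2-SVP in the gas phase.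

What remains is the displacement of the barrier against the level of the geometry. Going from B3LYP-D3(BJ)/def2-SVP to B3LYP-D3(BJ)/def2-TZVP//B3LYP-D3(BJ)/def2-SVP, in electronic energy in the gas phase, raises the barrier, counted from the separated molecules, by 3.8 kcal/mol. Going from B3LYP-D3(BJ)/def2-SVP to M06-2X/def2-TZVP//B3LYP-D3(BJ)/def2-SVP, in electronic energy in the gas phase, raises the barrier, counted from the separated molecules, by 5.0 kcal/mol. Going from B3LYP-D3(BJ)/def2-SVP to ωB97M-V/def2-SVP//B3LYP-D3(BJ)/def2-SVP, in electronic energy in the gas phase, raises the barrier, counted from the separated molecules, by 2.5 kcal/mol. Going from B3LYP-D3(BJ)/def2-SVP to ωB97M-V/def2-TZVP//B3LYP-D3(BJ)/def2-SVP, in electronic energy in the gas phase, raises the barrier, counted from the separated molecules, by 5.4 kcal/mol.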